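`C[C:1]#[N+:8][C-:5](c1ccco1)[CH:10]=[C:7](C)[CH3:3]>>C/[CH:1]=[N:8]/[C:5](c1ccco1)=[CH:10]\[C:7](C)=[CH2:3]`

`C[C:1]#[N+:8][C-:5](c1cccc(C#N)c1)[CH:10]=[C:7](C)[CH3:3]>>C/[CH:1]=[N:8]/[C:5](c1cccc(C#N)c1)=[CH:10]\[C:7](C)=[CH2:3]`

The two reactions shown share their class: either one, taken from left to right as drawn, is a [1,6] shift of hydrogen from a methyl group, cis to the dipole on the far carbon of the vinyl group, to the nitrile carbon of a C-vinyl nitrile ylide, giving a 2-azatriene.

The single change between the two reactions is the group on C5, which is 2-furyl in the 2-furyl member and 3-cyanophenyl in the 3-cyanophenyl member. On the left-hand side of each reaction stands the ylide. C1 carries a methyl group and is triply bonded to N8, which bears a formal positive charge. N8 is joined to C5, which bears a formal negative charge. C5 also carries C10, and C10 is double-bonded to C7. C7 carries a methyl group and C3, a second methyl carbon, and H3 is one of the hydrogens on C3. On the right-hand side of each reaction stands the product, which bears no formal charges. The H3-C1 bond forms and the H3-C3 bond breaks. C3-C7 rises to a double bond, C10-C5 rises to a double bond, and C7-C10 drops to a single bond. The triple bond at C1 becomes a carbon-nitrogen double bond. The varied group sits on C5 on both sides, directly on an atom whose bonds change, and it is attached to neither C1 nor C3, the two atoms between which H3 changes places. The furan ring is attached through the ring carbon next to its oxygen. The phenyl ring carries its cyano group meta to C5.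

The level B3LYP-D3(BJ)/def2-SVP and electronic energy are common to the four reaction energies; in the solvent model no structure is relaxed again: reactants and products stand as optimised in the gas phase; lower means further towards the negative; at 1.0 kcal/mol or less apart, two reaction energies are too close to call; one definition serves both members: right-hand side less left-hand side, taken between the reactant and the product, each at its lowest located minimum.

The 2-furyl member has a reaction energy of -20.5 kcal/mol in the gas phase, the 3-cyanophenyl member one of -17.9 kcal/mol: a difference of 2.6 kcal/mol, and the 2-furyl member lies lower.

The reaction energies in a conductor-like polarizable continuum model of toluene are -20.6 kcal/mol (the 2-furyl member) and -17.8 kcal/mol (the 3-cyanophenyl member); the 2-furyl member's reaction energy is the lower of the two, by 2.8 kcal/mol.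

Run the 3-cyanophenyl member's reaction forwards and the 2-furyl member's backwards, on paper: the energy of that exchange is the 3-cyanophenyl member's reaction energy less the 2-furyl member's.

The step from the gas phase to the conductor-like model of toluene changes the reaction energy of the 2-furyl member by -0.1 kcal/mol and that of the 3-cyanophenyl member by +0.1 kcal/mol; the difference between the two changes by 0.2 kcal/mol, from +2.6 kcal/mol to +2.8 kcal/mol.

Within the class (123 counted pairs from 113 reactions), a reaction energy shifts by 0.2 kcal/mol in the median, a difference by 0.2 kcal/mol (sizes only); eight in ten differences change by 0.3 kcal/mol at most; 88 pairs can be ranked in the gas phase, and in the conductor-like model of toluene the ranking is unchanged in 82, reversed in none and lost, as too close, in 6; this pair was itself counted for the class.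

Given a further pair from this class, the difference in the conductor-like model of toluene can be put equal to the one in the gas phase, a rule that is off by 0.3 kcal/mol or less eight times out of ten; in 82 of the 88 ranked pairs the lower member stays the same; in this class one reaction energy alone shifts no more than a difference changes: 0.2 kcal/mol against 0.2 kcal/mol in the median; the 0.3 kcal/mol reflects how the differences scatter, not how accurate the continuum model is.

The rule, applied to this pair, misses by 0.2 kcal/mol, within the 0.3 kcal/mol allowed; the ranking is the same both times: the 2-furyl member lies lower in the gas phase and in the conductor-like model of toluene.

How often such an estimate holds was counted on some computed cases of the class; for further cases it may hold less often.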